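`Fc1cccc(-c2cccc[n:3]2)c1.[CH2:7]1[O:1][O:8]1`

Let us begin with what stands on the board. We have a pyridine ring whose nitrogen, N3, carries no substituent, and the ring carbon next to N3 bears a phenyl ring with one fluorine on it. Facing it is a three-membered ring of C7, O1 and O8, and C7 carries only two hydrogens. Here is the change as drawn: `Fc1cccc(-c2cccc[n:3]2)c1.[CH2:7]1[O:1][O:8]1>>Fc1cccc(-c2cccc[n+:3]2[O-:1])c1.[CH2:7]=[O:8]`. As drawn, from left to right, this step is an oxidation of a pyridine at nitrogen to its N-oxide by a dioxirane. Reading the two sides, N3-O1 forms, O1-O8 breaks, O1-C7 breaks, and O8-C7 rises to a double bond.

How hard should that be? The forecaster reasoned that the lone pair on N3 would attack O1. It thought that a C7 with no alkyl groups would make the dioxirane a keener electrophile and pull the barrier down. It also reasoned that a ring nitrogen should be a weaker nucleophile than a saturated amine. The fluorinated aryl neighbour was thought to dampen that nucleophile further. The forecaster concluded that the barrier should sit above those of saturated amines. For the overall energy the forecaster argued that losing the weak peroxide bond and gaining a carbon-oxygen double bond should release energy, and it reasoned that the dative nitrogen-oxygen bond would offset this only in part, mistakenly counting that bond as a cost: forming it releases energy, and the offset comes from breaking O1-C7.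

Let us fix our convention: what follows is electronic energy at ωB97M-V/def2-TZVP on geometries from B3LYP-D3(BJ)/def2-SVP in the gas phase, with each barrier counted from the separated molecules, wherever nothing else is named. On that footing the saddle point stands at a 20.5 kcal/mol barrier at ωB97M-V/def2-TZVP//B3LYP-D3(BJ)/def2-SVP in the gas phase, in electronic energy, above the separated molecules. On the height of this climb, the blind forecast of 12.0 kcal/mol for the barrier in electronic energy above the separated molecules at ωB97M-V/def2-TZVP//B3LYP-D3(BJ)/def2-SVP in the gas phase proved 8.5 kcal/mol too low.

Now we walk through the kinds of energy. With zero-point energy included, we have a 20.7 kcal/mol barrier at ωB97M-V/def2-TZVP//B3LYP-D3(BJ)/def2-SVP in the gas phase, in electronic energy with zero-point energy, above the separated molecules. Enthalpy gives a 20.5 kcal/mol barrier at ωB97M-V/def2-TZVP//B3LYP-D3(BJ)/def2-SVP in the gas phase, in enthalpy, above the separated molecules. Free energy is the next stop, with a 32.3 kcal/mol barrier at ωB97M-V/def2-TZVP//B3LYP-D3(BJ)/def2-SVP in the gas phase, in free energy (harmonic, 1 atm), above the separated molecules. The treatment of low modes after Grimme places each vibration's entropy between that of a harmonic oscillator and that of a free rotor, closer to the rotor the softer the vibration, while zero-point energy and enthalpy stay harmonic. That treatment gives a 32.8 kcal/mol barrier at ωB97M-V/def2-TZVP//B3LYP-D3(BJ)/def2-SVP in the gas phase, in free energy (low modes after Grimme, 1 atm), above the separated molecules. Turning to the other standard state, we write down a 30.4 kcal/mol barrier at ωB97M-V/def2-TZVP//B3LYP-D3(BJ)/def2-SVP in the gas phase, in free energy (harmonic, 1 M), above the separated molecules. The low-mode counterpart is a 30.9 kcal/mol barrier at ωB97M-V/def2-TZVP//B3LYP-D3(BJ)/def2-SVP in the gas phase, in free energy (low modes after Grimme, 1 M), above the separated molecules.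

Where do we start the count? The two partners can also meet first as a complex. From that zero we read a 25.7 kcal/mol barrier at ωB97M-V/def2-TZVP//B3LYP-D3(BJ)/def2-SVP in the gas phase, in electronic energy, above the complex of the two partners. The free-energy counterpart is a 26.9 kcal/mol barrier at ωB97M-V/def2-TZVP//B3LYP-D3(BJ)/def2-SVP in the gas phase, in free energy (harmonic, 1 M), above the complex of the two partners. Counted from the complex of the two partners the barrier in electronic energy at B3LYP-D3(BJ)/def2-SVP in the gas phase is 6.8 kcal/mol higher than counted from the separated molecules. Keep basis-set superposition in mind: with a double-zeta basis, partners that sit close use each other's basis functions, so the complex and the saddle point both come out a few kcal/mol too low relative to the separated molecules.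

Last, we ask where the step leads. The blind forecast of -37.0 kcal/mol for the reaction energy in electronic energy between the separate, relaxed molecules of the two sides at ωB97M-V/def2-TZVP//B3LYP-D3(BJ)/def2-SVP in the gas phase proved 11.8 kcal/mol too low. The separated species give a reaction energy of -25.2 kcal/mol at ωB97M-V/def2-TZVP//B3LYP-D3(BJ)/def2-SVP in the gas phase, in electronic energy, between the separate, relaxed molecules of the two sides. The path has a reaction energy of -26.1 kcal/mol at ωB97M-V/def2-TZVP//B3LYP-D3(BJ)/def2-SVP in the gas phase, in electronic energy, between the minima at the two ends of the path. The geometry level gives a reaction energy of -32.2 kcal/mol at B3LYP-D3(BJ)/def2-SVP in the gas phase, in electronic energy, between the minima at the two ends of the path.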